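Which way round do these two molecules join, and how high is the barrier each way?

Good question, and we can begin with the drawings alone. The partner with the carbon chain is `C/[CH:8]=[CH:2]\C=O`. Its double bond runs between C8 and C2. C8 carries a methyl group and a hydrogen, and C2 carries a formyl group and a hydrogen. The other partner is the three-atom chain `[N-:6]=[N+:7]=[O:9]`. N6 stands at one end with a formal negative charge, N7 stands in the middle with a formal positive charge, and O9 stands at the far end with no formal charge.

Now look at what can join to what. The two ends of the chain, N6 and O9, can each reach one carbon of the double bond, and there are two ways of pairing them. Each way makes two new bonds and closes a ring of five atoms.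

One pairing is drawn as `[N-:6]=[N+:7]=[O:9].C/[CH:8]=[CH:2]\C=O>>C[C@H:8]1[O:9][N:7]=[N:6][C@H:2]1C=O`. Here O9-C8 forms and N6-C2 forms, giving `C[C@H:8]1[O:9][N:7]=[N:6][C@H:2]1C=O`. Walk round that ring and you meet C8, O9, N7, N6 and C2, with the formyl-bearing carbon bonded to nitrogen.

The other pairing is drawn as `[N-:6]=[N+:7]=[O:9].C/[CH:8]=[CH:2]\C=O>>C[C@H:8]1[N:6]=[N:7][O:9][C@H:2]1C=O`. Here O9-C2 forms and N6-C8 forms, giving `C[C@H:8]1[N:6]=[N:7][O:9][C@H:2]1C=O`. Walk round this ring and you meet C8, N6, N7, O9 and C2, with the formyl-bearing carbon bonded to oxygen. Both rings hold the same five atoms and a double bond between the two nitrogens. They differ in which carbon meets which end of the chain.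

What would someone guess from the structures alone? The forecaster reasoned that N6 was the nucleophilic end of the chain and that O9 was the reluctant one, which is probably a mistake, as in nitrous oxide the nucleophilic end is usually the oxygen. It reasoned that the formyl group would polarise the double bond and that C8 would be the natural site for attack by a nucleophile. The forecaster thought that C2 would keep the residual electron density. From that view of the chain, the forecaster argued that joining N6 to C8 and O9 to C2 would match both ends, and that the opposite pairing would mismatch them and raise the barrier. The forecaster expected that the path with the formyl-bearing carbon at oxygen would lie below the other by a clear margin.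

Now we can turn to energies. Unless the sentence names something else, read every energy as electronic energy at ωB97M-V/def2-TZVP on geometries from B3LYP-D3(BJ)/def2-SVP in the gas phase and every barrier as measured from the separated molecules.

The blind forecast that the formyl-bearing carbon at oxygen path would have the lower barrier does not hold: the barrier in electronic energy above the separated molecules at ωB97M-V/def2-TZVP//B3LYP-D3(BJ)/def2-SVP in the gas phase on the formyl-bearing carbon at nitrogen path, 27.8 kcal/mol, is lower than that on the formyl-bearing carbon at oxygen path, 30.4 kcal/mol.

On the size of the gap, the blind forecast of 2.5 kcal/mol for the gap by which the formyl-bearing carbon at oxygen path would lie below the other, both barriers taken in electronic energy above the separated molecules at ωB97M-V/def2-TZVP//B3LYP-D3(BJ)/def2-SVP in the gas phase, came out 5.1 kcal/mol too large.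

The formyl-bearing carbon at nitrogen path is favoured over the formyl-bearing carbon at oxygen path, of the paths computed, and the barrier in electronic energy above the separated molecules at ωB97M-V/def2-TZVP//B3LYP-D3(BJ)/def2-SVP in the gas phase of the formyl-bearing carbon at nitrogen path lies 2.6 kcal/mol below that of the formyl-bearing carbon at oxygen path.

Next, let us follow each path up to its saddle point. At both transition states the reacting atoms form a ring of five atoms, and in both structures the carbonyl of the formyl group is s-cis to the reacting double bond beside it. One optimised structure has 1.98 Å for O9-C8 and 2.05 Å for N6-C2 at the transition state of the formyl-bearing carbon at nitrogen path. The other has 2.11 Å for O9-C2 and 1.88 Å for N6-C8 at the transition state of the formyl-bearing carbon at oxygen path.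

Distances alone give only part of the view, and bond orders add to it: the bond orders are of Wiberg's kind, in the IAO basis, at B3LYP-D3(BJ)/def2-SVP.

O9-C8 has covered 43% of the way to its product bond order at the transition state of the formyl-bearing carbon at nitrogen path, and N6-C2 has covered 43% of the way to its product bond order.

On the other path, O9-C2 has covered 34% of the way to its product bond order at the transition state of the formyl-bearing carbon at oxygen path, and N6-C8 has covered 53% of the way to its product bond order.

N6-C8 is further along than O9-C2 at the transition state of the formyl-bearing carbon at oxygen path.

As for the place of the saddle point along each path, the transition state is central in both paths.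

What about the two rings themselves? For these products, the reaction energy in electronic energy between the separate, relaxed molecules of the two sides at ωB97M-V/def2-TZVP//B3LYP-D3(BJ)/def2-SVP in the gas phase on the formyl-bearing carbon at oxygen path, -9.6 kcal/mol, and that on the formyl-bearing carbon at nitrogen path, -8.7 kcal/mol, are about the same.

To close the comparison of the two saddle points, the barrier in electronic energy above the separated molecules at B3LYP-D3(BJ)/def2-SVP in the gas phase on the formyl-bearing carbon at oxygen path, 25.6 kcal/mol, is higher than that on the formyl-bearing carbon at nitrogen path, 23.8 kcal/mol.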